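Which groups sit on the reacting atoms of the azine, `COC(=O)[c:2]1[n:11][cH:1][cH:6][n:4][n:3]1`? Its ring holds six atoms: C2, N11, C1, C6, N4 and N3. C2 bears the methyl ester group and is bonded to two ring nitrogens, N3 and N11. C6 bears a hydrogen and is bonded to N4 and C1. C1 also bears a hydrogen and is bonded to N11.

And what sits on the reacting atoms of the alkene, `C[C:8]([N+](=O)[O-])=[CH2:5]`? Its double bond joins C5 and C8. C5 is a methylene end. C8 bears a methyl group and the nitro group, and it has no hydrogen.

What does the whole step look like? Drawn in full, it is `COC(=O)[c:2]1[n:11][cH:1][cH:6][n:4][n:3]1.C[C:8]([N+](=O)[O-])=[CH2:5]>>COC(=O)[C@:2]12[N:11]=[CH:1][C@H:6]([N:4]=[N:3]1)[C@@:8](C)([N+](=O)[O-])[CH2:5]2`.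

As drawn, from left to right, this step is a Diels-Alder reaction of an azine with an alkene.

Which new bonds link the two molecules? There are two. C2-C5 forms between the ring carbon with the ester group and the methylene end. C6-C8 forms between the ring carbon with the hydrogen and the alkene carbon with the methyl and nitro groups. C2 and C6 face each other across the ring, with two atoms between them along either route.

Which of the existing bonds change? C5-C8 drops to a single bond. Around the ring, C2-N3, N4-C6, C2-N11 and C1-C6 each drop to a single bond. N3-N4 rises to a double bond, and N11-C1 rises to a double bond.

What stands at the end of the step? The product is `COC(=O)[C@:2]12[N:11]=[CH:1][C@H:6]([N:4]=[N:3]1)[C@@:8](C)([N+](=O)[O-])[CH2:5]2`. No atom leaves in this step. C2 and C6 are now bridgeheads, joined by three bridges of two atoms each: N3 and N4, N11 and C1, C5 and C8. The ester group stays on C2 and the hydrogen on C6. The methyl and nitro groups stay on C8, which is bonded to C6, and the methylene group C5 is bonded to C2.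

Counted from the complex of the two partners, the energies are electronic, at B3LYP-D3(BJ)/def2-SVP in the gas phase; how far a bond has come is measured by the share made of its change in Wiberg bond order from end to end of the path. This step's barrier is 24.3 kcal/mol and its reaction energy -6.4 kcal/mol. The saddle point in numbers: C2-C5 2.06 Å (bond order 0.44) and C6-C8 2.17 Å (bond order 0.37).

At the saddle point the two forming bonds have come 43% of their way on the mean; its class, 422 steps computed alike, has a median of 42%, with eight of ten from 39% to 45%: this step lies inside that span. Up to a reaction energy of -5.7 kcal/mol, their median, these steps make up the more downhill half, with saddle points at a median of 41%; the other half at 44%: in this class the bonds have come less far at the saddle points of the more downhill steps; this step is of the more downhill half. Three classes computed alike, in the order of their median reaction energies, each with that median and with the median of how far the bonds have come at its saddle points: a 1,3-dipolar cycloaddition of a diazo compound to an alkyne, 277 steps: -44.4 kcal/mol, 26%; a [3,3]-sigmatropic rearrangement of an allylic imidate to an amide (the Overman type), 221 steps: -20.4 kcal/mol, 44%; this step's class, 422 steps: -5.7 kcal/mol, 42%. Within 3 points of the median of this step's class: there lie eight of ten or more of its steps, and so much a next step of the class has to allow for; less far the more downhill that next step is. For steps of this kind the more reliable ωB97M-V/def2-TZVP puts the reaction energy about 6 kcal/mol lower than B3LYP-D3(BJ)/def2-SVP does, which would make it about -12 kcal/mol for this step. At ωB97M-V/def2-TZVP the median reaction energy for this step's class would be about -12 kcal/mol in place of -5.7 kcal/mol.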